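Look at the structures with me before any energy comes in. The reactant is `C[n:2]1ccc[cH:7]1`, a ring of five atoms in which the nitrogen N2 carries a methyl group. Next to N2 in the ring sits the carbon C7, and C7 carries the hydrogen H7. What is bonded to what in the product `C[NH+:2]1[C-:7]=CC=C1`? H7 now sits on the nitrogen, which is drawn with a positive formal charge, and C7, left with no hydrogen, is drawn with a negative one. The methyl group stays where it was.

You can read the bond changes straight off the labelled reaction `C[n:2]1ccc[cH:7]1>>C[NH+:2]1C=CC=[C-:7]1`. C7-H7 breaks. N2-H7 forms. The hydrogen moves from one ring atom to its direct neighbour. Which atoms take part at the saddle point? N2, C7 and H7, and there the reacting atoms form a ring of three atoms.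

Now you need an energy, and an energy always belongs to a level. Here is the convention for what comes next: the level is B3LYP-D3(BJ)/def2-SVP in the gas phase and the energies are given in electronic energy, unless something else is named; a barrier is counted from the minimum at the reactant end of the path. The saddle point and the minima on both sides of it were optimised at that level, and every other level is a single point on those structures.

What is open, then? How high is the barrier for this hydrogen shift at each level? How much does the product end of the path cost? And how does each of the other levels differ from the geometry's own?

Take the barriers one level after another: keeping the structures of the saddle point and of the minima on both sides as B3LYP-D3(BJ)/def2-SVP gave them, the barrier in electronic energy above the minimum at the reactant end of the path in the gas phase is 90.7 kcal/mol at B3LYP-D3(BJ)/def2-SVP, 91.2 kcal/mol at B3LYP/def2-SVP, 88.3 kcal/mol at M06-2X/def2-TZVP and 87.2 kcal/mol at ωB97M-V/def2-TZVP.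

Next, the reaction energies, in the same order of levels. At the geometry's own level you find a reaction energy in electronic energy between the minima at the two ends of the path at B3LYP-D3(BJ)/def2-SVP in the gas phase that comes to 80.5 kcal/mol. The second level in the row has a reaction energy in electronic energy between the minima at the two ends of the path at B3LYP/def2-SVP//B3LYP-D3(BJ)/def2-SVP in the gas phase that comes to 81.3 kcal/mol. The third yields a reaction energy in electronic energy between the minima at the two ends of the path at M06-2X/def2-TZVP//B3LYP-D3(BJ)/def2-SVP in the gas phase that comes to 76.7 kcal/mol. The fourth comes with a reaction energy in electronic energy between the minima at the two ends of the path at ωB97M-V/def2-TZVP//B3LYP-D3(BJ)/def2-SVP in the gas phase that comes to 75.0 kcal/mol.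

Only now the shifts of the barrier. Set against B3LYP-D3(BJ)/def2-SVP, B3LYP/def2-SVP//B3LYP-D3(BJ)/def2-SVP moves the barrier, counted from the minimum at the reactant end of the path, by 0.5 kcal/mol, which counts as about the same, both in electronic energy in the gas phase. Set against B3LYP-D3(BJ)/def2-SVP, M06-2X/def2-TZVP//B3LYP-D3(BJ)/def2-SVP lowers the barrier, counted from the minimum at the reactant end of the path, by 2.4 kcal/mol, both in electronic energy in the gas phase. Set against B3LYP-D3(BJ)/def2-SVP, ωB97M-V/def2-TZVP//B3LYP-D3(BJ)/def2-SVP lowers the barrier, counted from the minimum at the reactant end of the path, by 3.5 kcal/mol, both in electronic energy in the gas phase.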